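In `O=[C:3]=[CH:4]Cl`, C4 carries a chlorine and a hydrogen and is doubly bonded to C3, which is doubly bonded in turn to an oxygen. In `COCC[CH:8]=[O:6]`, C8 carries a hydrogen and a methoxyethyl chain and is doubly bonded to O6. Between the two molecules, C4-C8 and C3-O6 form. C4-C3 drops to a single bond, and so does C8-O6. The drawn product `COCC[C@H]1OC(=O)[C@@H]1Cl` holds a four-membered ring with a carbonyl group in it. The chlorine and the methoxyethyl chain stand on neighbouring ring carbons.

What should happen between these partners? The forecaster reasoned that C3 would be strongly electrophilic at the junction of its two double bonds and that O6 would be the nucleophilic end of the carbonyl. The forecaster expected C3-O6 to change before C4-C8. The forecaster pictured a zwitterion-like structure with negative character on C4 and positive character on C8. The forecaster thought the chlorine on C4 would favour this ordering by induction. The forecaster judged that the transition state would be central, because it would resemble this structure more than the product. The forecaster expected C4-C8 to close in a second phase without a barrier, which would give a path in two stages through one transition state. The forecaster thought the chlorine would make the ketene more electrophilic, and it reasoned that no solvent would be there to stabilise the zwitterion-like transition state. From this the forecaster guessed a value for the barrier.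

Which yardstick do the calculation's numbers use? Barriers are counted from the complex of the two partners; unless something else is named they are given in electronic energy, in the gas phase, at B3LYP-D3(BJ)/def2-SVP. By bond order is meant the Wiberg bond order in the IAO basis, by charge the IAO charge.

What is there to look at near the start of the stretch? The pairs to watch are the ones that will end up bonded, C4 with C8 and C3 with O6. In the calculation, at 2% of the stretch of the path in which the bonds change the electronic energy at B3LYP-D3(BJ)/def2-SVP in the gas phase is 8.5 kcal/mol above the complex of the two partners, with C4-C8 at 2.71 Å (bond order 0.04), C3-O6 at 2.26 Å (0.08).

How high does the energy go between the two ends? The climb to the transition state comes out as a barrier of 18.4 kcal/mol in electronic energy above the complex of the two partners at B3LYP-D3(BJ)/def2-SVP in the gas phase. Beside it stands a barrier of 21.1 kcal/mol in electronic energy above the complex of the two partners at ωB97M-V/def2-TZVP//B3LYP-D3(BJ)/def2-SVP in the gas phase. On the height of that climb, the blind forecast of 25.0 kcal/mol for the barrier in electronic energy above the complex of the two partners at B3LYP-D3(BJ)/def2-SVP in the gas phase came out 6.6 kcal/mol too high.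

Where on the stretch does the transition state stand? The transition state comes at 32% of the stretch of the path in which the bonds change. The blind forecast that the transition state would be central does not hold: judged by how far the bond changes have come, the transition state is early.

Do the two new bonds change in one sweep, or one after the other? For each bond the calculation marks a midpoint of its change. C3-O6 reaches half of its change at 33% of the stretch of the path in which the bonds change, and C4-C8 reaches half of its change at 44% of that stretch. Concerning the sequence, the blind forecast that C3-O6 would change before C4-C8 along the path has the numbers leaning in its favour: they put C3-O6 ahead, though not by enough on every measure for a firm call.

What, then, is the form of the whole path between its two ends? The forecast that the path would run in two stages does not hold: the path has a single stage.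

What stands at the product end? The ring is closed there, and the last thing to read is how the two new bonds look. At 99% of the stretch of the path in which the bonds change the electronic energy at B3LYP-D3(BJ)/def2-SVP in the gas phase is 16.1 kcal/mol below the complex of the two partners, with C4-C8 at 1.62 Å (bond order 0.93), C3-O6 at 1.38 Å (0.99).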